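`O=[c:4]1[o:7][n:5][c:2](-[c:6]2cccc(-c3cc(F)cc(F)c3)c2)[o:9]1`

The bond C6-N5 has to be made and the bonds C6-C2, N5-O7 and C4-O9 have to be broken in `O=[c:4]1[o:7][n:5][c:2](-[c:6]2cccc(-c3cc(F)cc(F)c3)c2)[o:9]1>>O=[C:4]=[O:7].Fc1cc(F)cc(-c2ccc[c:6]([N:5]=[C:2]=[O:9])c2)c1`. As drawn, from left to right, this step is a loss of carbon dioxide from a dioxazolone to an isocyanate (the Lossen type). The left side holds a single molecule, the dioxazolone `O=[c:4]1[o:7][n:5][c:2](-[c:6]2cccc(-c3cc(F)cc(F)c3)c2)[o:9]1`, whose five-membered ring runs through C2, O9, C4, O7 and N5: two ring carbons, two ring oxygens and one ring nitrogen. C4 stands between O9 and O7 and carries a carbonyl oxygen outside the ring, an atom without a label. C2 stands between O9 and N5 and bears C6, a carbon of a benzene ring. Both ring neighbours of C6 carry hydrogen. Meta to C6, that benzene ring bears a difluorophenyl group, whose two fluorines stand meta to the bond joining the two rings. The right side holds two molecules. One is carbon dioxide, `O=[C:4]=[O:7]`, made up of C4, O7 and the carbonyl oxygen, and in it O7-C4 rises to a double bond. The other is the isocyanate `[O:9]=[C:2]=[N:5][c:6]1cccc(-c2cc(F)cc(F)c2)c1`, which contains the chain of C6, N5, C2 and O9, and in it C2-O9 rises to a double bond. C6 passes from C2 to N5, taking the substituted benzene ring with it. On the product side, N5 has C6 and C2 as its two neighbours, and C2 has N5 and O9 as its two. The five-membered ring has no counterpart among the products. One set of geometries, optimised at B3LYP-D3(BJ)/def2-SVP, serves both levels; reaction energies are differences between the separate, relaxed molecules of the two sides; all energies are electronic energies in the gas phase. At M06-2X/def2-TZVP this step's reaction energy is -39.9 kcal/mol; at ωB97M-V/def2-TZVP it is -38.2 kcal/mol: the reaction energy shifts by +1.7 kcal/mol. For this class (256 counted steps), shifts run from +1.4 kcal/mol to +1.9 kcal/mol in eight cases of ten, with a median of +1.6 kcal/mol; this step is among those counted and lies inside that span. Given a further step of the class, its reaction energy at M06-2X/def2-TZVP plus 1.6 kcal/mol stands for the one at ωB97M-V/def2-TZVP, give or take 0.3 kcal/mol (how far the span above reaches from its median); such a margin covers the move from one level to the other and says nothing of the error left at the second. Applied to this step, the rule turns -39.9 kcal/mol into -38.3 kcal/mol (plus 1.6 kcal/mol); the calculation at ωB97M-V/def2-TZVP has -38.2 kcal/mol; the difference, 0.1 kcal/mol, is inside the margin.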